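`CC/[N:6]=[C:9](\C)[N:3](CC(=O)OC)[C:4](C)=O`

The bonds to name are C4-N6, which has to be made, and C4-N3, which has to be broken, in this reaction as drawn: `CC/[N:6]=[C:9](\C)[N:3](CC(=O)OC)[C:4](C)=O>>CC[N:6](/[C:9](C)=[N:3]/CC(=O)OC)[C:4](C)=O`.

As drawn, from left to right, this step is a 1,3-shift of an acyl group between the two nitrogens of an amidine.

What do you have on the left? An open-chain molecule with no ring anywhere. Start at C9, the carbon between the two nitrogens. It bears a methyl group, a double bond to N6 and a single bond to N3. What sits on N6? An ethyl group is its one partner beside C9. Now look at N3, which has three single bonds: one to C9, one to C4, and one to a methylene carbon that leads on to a methyl ester. And what is C4? It is the carbonyl carbon of an acetyl group, with a double bond to oxygen and a methyl group, and its third bond goes to N3.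

Now follow the four reacting atoms, C4, N3, C9 and N6. C4 keeps its oxygen and its methyl group and changes only its nitrogen: C4-N3 breaks and C4-N6 forms. What happens at C9, then? It keeps its methyl group and both its nitrogens, but the two bonds swap their drawn orders: N3-C9 rises to a double bond, and C9-N6 drops to a single bond. Does the ester take part? None of its bonds changes, and neither does any bond of the ethyl group.

What is new on the right? N6 now has three single bonds, to the ethyl group, the acetyl group and C9, while N3 bears the methylene carbon and its double bond to C9.

Both barriers count from the reactant at its lowest located minimum, at B3LYP-D3(BJ)/def2-SVP in the gas phase, with geometries and harmonic frequencies of that level; in this class one molecule passes through the saddle point. Vibrations keep half a quantum each even at absolute zero: the zero-point energy; its change on the way to the saddle point goes into the barrier. The barrier goes from 30.0 kcal/mol in electronic energy to 28.1 kcal/mol with zero-point energy: by -1.9 kcal/mol. In the 59 reactions counted for this class the median correction is -1.7 kcal/mol, four in five from -2.0 kcal/mol to -1.4 kcal/mol. Taking 1.7 kcal/mol off the electronic barrier of each of these reactions gave the one with zero-point energy to within 0.3 kcal/mol in at least four cases in five: the margin to keep. What the median correction gives here, 28.3 kcal/mol, misses the computed 28.1 kcal/mol by 0.2 kcal/mol: inside the margin.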